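`[CH3:4][OH:5].COC(OC)[C:1](C1CC1)=[O:8]>>[CH2:4]=[O:5].COC(OC)[C@H:1](C1CC1)[OH:8]`

`[CH3:4][OH:5].Fc1ccc([C:1](C2CC2)=[O:8])cc1>>[CH2:4]=[O:5].Fc1ccc([C@H:1](C2CC2)[OH:8])cc1`

Taken from left to right as drawn, the one reaction is an uncatalysed transfer of two hydrogens from an alcohol to a carbonyl group and so is the other.

Both members start from the same alcohol, methanol, and both end with the same small carbonyl compound, formaldehyde. On the left-hand side of the dimethoxymethyl member, methanol stands beside a ketone whose carbonyl carbon C1 carries a cyclopropyl ring and the dimethoxymethyl group. On its right-hand side stand formaldehyde and a secondary alcohol, in which C1 carries that ring, that group, the former H4 and the hydroxyl oxygen O8. The 4-fluorophenyl member has the same layout: methanol and a cyclopropyl ketone on the left, formaldehyde and a secondary alcohol on the right. The right-hand side of both has two bonds that the left-hand side lacks, H4-C1 and H5-O8. Gone from it are H4-C4 and O5-H5. C4-O5 rises to a double bond, and C1-O8 drops to a single bond. The one change between the members is the group on C1: a carbon bearing two methoxy groups and a hydrogen in the dimethoxymethyl member, a benzene ring with fluorine opposite the point of attachment in the 4-fluorophenyl member. On each side of each reaction, that group is bonded directly to C1, an atom whose bonds change.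

The level B3LYP-D3(BJ)/def2-SVP and electronic energy are common to the four reaction energies; which member has the lower, that is the more negative, reaction energy is said only for differences above 1.0 kcal/mol; either member's reaction energy is a difference between the separate, relaxed molecules of the two sides: right-hand side less left-hand side; the four numbers rest on the structures optimised in the gas phase. The dimethoxymethyl member has a reaction energy of 7.3 kcal/mol in the gas phase, the 4-fluorophenyl member one of 14.1 kcal/mol; the dimethoxymethyl member's reaction energy is the lower of the two, by 6.8 kcal/mol. For the reaction energy in a conductor-like polarizable continuum model of toluene the calculation returns 7.4 kcal/mol for the dimethoxymethyl member and 14.2 kcal/mol for the 4-fluorophenyl member: a difference of 6.8 kcal/mol, and the dimethoxymethyl member lies lower. The difference, the 4-fluorophenyl member's reaction energy less the dimethoxymethyl member's, is what a formal exchange would cost or give: the 4-fluorophenyl member's reaction forwards together with the dimethoxymethyl member's backwards. On going from the gas phase to the conductor-like model of toluene the reaction energy of the dimethoxymethyl member shifts by +0.1 kcal/mol, the one of the 4-fluorophenyl member by +0.1 kcal/mol; the difference is +6.8 kcal/mol both times: unchanged to the tenth. In this class, where 242 pairs of 215 reactions are counted, by size, reaction energies shift by 0.5 kcal/mol in the median and differences change by 0.3 kcal/mol; eight in ten differences change by no more than 0.6 kcal/mol; ranking is possible in the gas phase for 153 pairs: in the conductor-like model of toluene the ranking comes out the same in 146, opposite in none, too close to call in 7; this pair was itself counted. Looking ahead to the next pair of this class, estimate the difference in the conductor-like model of toluene by the one in the gas phase; eight times out of ten the two lie within 0.6 kcal/mol; the lower member stays the lower in 146 of 153 pairs that can be ranked; single reaction energies are shifted more, but less than twice as much: 0.5 kcal/mol against 0.3 kcal/mol in the median; agreement between the two settings is counted; the accuracy of the continuum model is a separate matter. The rule holds exactly here: the difference is the same to the tenth at both settings; in the gas phase as in the conductor-like model of toluene, the lower reaction energy belongs to the dimethoxymethyl member.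

How often such an estimate holds was counted on some computed cases of the class; for further cases it may hold less often.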